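The two molecules are `N#C[C:8]#[N+:5][O-:9]` and `C[C:6]1=[CH:1]CCCC1=O`. In the nitrile oxide, C8 carries a cyano group and is drawn with a triple bond to N5, which bears a formal positive charge; O9, at the other end of the three-atom unit, bears the negative one. In the cyclic enone, C6 carries a methyl group and sits next to the ketone carbon, while C1 carries a hydrogen and is joined to a methylene group of the six-membered ring.

The product `C[C@:6]12C(=O)CCC[C@H:1]1[O:9][N:5]=[C:8]2C#N` tells which bonds must change. C8-C6 forms and O9-C1 forms. C8-N5 drops to a double bond, and C6-C1 drops to a single bond. The reacting atoms C8, N5, O9, C1 and C6 form a ring of five atoms at the transition state, and in the product this new ring shares the C6-C1 edge with the old one.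

Three things are open. How high is the barrier? Where on the path does the transition state lie? And how do the lengths of the two new bonds stand at the middle and at the end of the stretch in which the bonds change?

A convention comes before any energy: unless something else is named, an energy here is an electronic energy at B3LYP-D3(BJ)/def2-SVP in the gas phase, and a barrier is counted from the complex of the two partners. For the bond orders that come with the distances, the bond orders are of Wiberg's kind, in the IAO basis.

How high, then, is the climb? The calculation finds a barrier in electronic energy above the complex of the two partners at B3LYP-D3(BJ)/def2-SVP in the gas phase that comes to 15.8 kcal/mol. On the same geometry, the second method yields a barrier in electronic energy above the complex of the two partners at ωB97M-V/def2-TZVP//B3LYP-D3(BJ)/def2-SVP in the gas phase that comes to 18.0 kcal/mol.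

Where does that highest point stand among the bond changes? In the computed path, the transition state lies at 31% of the stretch of the path in which the bonds change. Judged by how far the bond changes have come, the transition state is early.

Do the bond changes come in separate phases? Along the path the bonds change in one stage. For each of the two new bonds there is a mark of progress: C8-C6 reaches half of its change at 47% of the stretch of the path in which the bonds change, and O9-C1 reaches half of its change at 53% of that stretch.

Now to the middle of the stretch, beyond the saddle point. What there is to look at is the pair of gaps that close the five-membered ring, the carbon-carbon one at the methyl-bearing C6 and the oxygen-carbon one at C1. There, 51% into the stretch of the path in which the bonds change, the electronic energy at B3LYP-D3(BJ)/def2-SVP in the gas phase stands at 11.3 kcal/mol above the complex of the two partners; C8-C6 is 2.02 Å long (bond order 0.52), O9-C1 is 2.12 Å long (0.42).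

What remains is the product end. The same two distances are the ones to watch, along with the energy counted against the complex of the two partners. At that end, 98% into that stretch the energy stands at -24.2 kcal/mol; C8-C6 is 1.57 Å long (bond order 0.91), O9-C1 is 1.62 Å long (0.81).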